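The forecaster thought first of a double migration inside one cyclic array. The structures are the reactant `[H]/N=C/C=N\C(=N\[H])NC` and the product `[H]/N=C(/CN=C=N)NC`, and with labels the step reads `[H]/N=[C:1](/[N:6]=[CH:4]\[CH:5]=N\[H])[NH:9]C>>[H]/N=[C:5](/[CH2:4][N:6]=[C:1]=N)[NH:9]C`. As drawn, the methylamino nitrogen N9 is bonded to C1 in the reactant and to C5 in the product. The hydrogen H5 is bonded to C5 in the reactant and to C4 in the product. C4 and C5 are neighbours, and N6 links C4 to C1.

What must happen to the bonds? N9-C1 breaks and N9-C5 forms. C5-H5 breaks and C4-H5 forms. At the saddle point the reacting atoms make up a ring of six.

How costly should this be? The forecaster reasoned that moving a heavy group and a hydrogen at once would be expensive. It reasoned that the carbon-hydrogen bond would have to be cleaved with no acidic or basic site to assist. The forecaster judged that the attack of N9 on C5 should help somewhat, and it thought the group left at C1 a reasonable one to leave behind. The forecaster argued that a hydrogen shift between adjacent carbons should be costly in itself, and that the constrained cyclic geometry would add to the price. A high barrier was therefore expected.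

What should the saddle point look like? The forecaster pictured H5 roughly midway between C4 and C5, so that C5-H5 would be stretched but still a partial bond. It reasoned that N9-C1 should be strongly stretched while the new link of N9 to C5 was forming. The forecaster assumed that both migrating groups would be about halfway along, and it expected a central transition state.

Now the calculation, geometry to begin with. The hydrogen's old bond starts with C5-H5 measuring 1.10 Å at the reactant end of the path, and the optimised saddle point has C5-H5 measuring 1.45 Å at the transition state. On this length, the forecast of 1.35 Å for C5-H5 came out 0.10 Å too short, which counts as a hit. The bond that H5 is making to its new carbon shows C4-H5 measuring 1.58 Å.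

Where does the nitrogen stand? The departing bond begins with N9-C1 measuring 1.37 Å at the reactant end of the path, and the saddle point has N9-C1 measuring 1.61 Å at the transition state. The forecast of 1.95 Å for N9-C1 came out 0.34 Å too long. The other bond of the nitrogen appears with N9-C5 measuring 1.60 Å.

How far have the bonds come? Here bond orders are Wiberg bond orders in the IAO basis and charges are IAO charges, at B3LYP-D3(BJ)/def2-SVP. For the nitrogen, N9-C5 has made 63% of its change in bond order at the transition state, and N9-C1 has made 36% of its change in bond order. For the hydrogen, C5-H5 has made 56% of its change in bond order, and C4-H5 has made 34% of its change in bond order. Over the set, the four forming and breaking bonds have made 47% of their change in bond order on average. As to the place of the saddle point on the path, the blind forecast that the transition state would be central holds: the transition state is central.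

How high is the climb? For the energies, the level is M06-2X/def2-TZVP//B3LYP-D3(BJ)/def2-SVP in the gas phase and the energies are given in electronic energy, unless something else is named; a barrier is counted from the minimum at the reactant end of the path. The rearrangement comes out with a barrier of 72.6 kcal/mol in electronic energy above the minimum at the reactant end of the path at M06-2X/def2-TZVP//B3LYP-D3(BJ)/def2-SVP in the gas phase. Against that figure, the blind forecast of 45.0 kcal/mol for the barrier in electronic energy above the minimum at the reactant end of the path at M06-2X/def2-TZVP//B3LYP-D3(BJ)/def2-SVP in the gas phase came out 27.6 kcal/mol too low.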